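Which bonds change when this nitrile oxide meets this ketone, and how far does the barrier of the step move between two kinds of calculation?

Start with the groups on the reacting atoms, as drawn in `FC(F)(F)[C:6]#[N+:8][O-:4].FC(F)[C:9](C(F)(F)F)=[O:3]>>FC(F)[C@@:9]1(C(F)(F)F)[O:4][N:8]=[C:6](C(F)(F)F)[O:3]1`. The step drawn here, read from left to right, is a 1,3-dipolar cycloaddition of a nitrile oxide to a carbonyl group.

In the nitrile oxide, a trifluoromethyl group sits on C6, and C6 is joined to N8 by a triple bond. N8 carries the formal positive charge. O4, attached to N8 by a single bond, carries the formal negative charge and has no other substituent. The partner is a ketone: C9 holds O3 by a double bond and bears a trifluoromethyl group and a difluoromethyl group, whose carbon has two fluorines and one hydrogen. Each of the two reacting carbons therefore carries a fluorinated group, and C9 carries two.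

Two bonds form, and each joins one molecule to the other. C6-O3 is a new bond from the carbon of the nitrile oxide to the carbonyl oxygen. O4-C9 is a new bond from the oxygen of the nitrile oxide to the carbonyl carbon. O3-C9 drops to a single bond. C6-N8, a triple bond in the nitrile oxide, is drawn as a double bond in the product. At the saddle point the reacting atoms C6, N8, O4, C9 and O3 form a ring of five atoms. The fluorinated groups stay attached as drawn, and none of their own bonds changes.

The product holds a new ring of five atoms and no formal charges. C6 now bears O3, and C9 bears O3, O4 and its two fluorinated groups, drawn in one configuration.

Gas phase, electronic energies, barriers from the separated molecules; the geometries come from B3LYP-D3(BJ)/def2-SVP.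

-5.7 kcal/mol: by so much this step's barrier moves from B3LYP/def2-SVP, 12.3 kcal/mol, to B3LYP-D3(BJ)/def2-SVP, 6.6 kcal/mol.

Eight of ten of the 47 steps of its class computed alike show a move between -6.6 kcal/mol and -4.8 kcal/mol, with a median of -5.5 kcal/mol: this step lies inside that span.

The barrier at B3LYP/def2-SVP with the class's median added came within 1.1 kcal/mol of the barrier at B3LYP-D3(BJ)/def2-SVP in eight of ten or more of these steps: allow for as much on a next step of the class.

For this step too the sum came within the allowance: 6.8 kcal/mol, 0.2 kcal/mol from its barrier at B3LYP-D3(BJ)/def2-SVP; taken as it is, the barrier at B3LYP/def2-SVP misses that at B3LYP-D3(BJ)/def2-SVP by 5.7 kcal/mol; this step is itself among the 47 steps counted.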